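The question is which bonds change in the reaction `Clc1ccc(/[CH:3]=[S+:1]/[O-:9])cc1.c1csc([C:8]#[CH:7])c1>>Clc1ccc([C@@H:3]2[S:1][O:9][CH:7]=[C:8]2c2cccs2)cc1`, and how high the computed barrier of this step is. C3 of the first molecule bears one hydrogen and a para-chlorophenyl group, and it is doubly bonded to S1, which carries the formal positive charge and is joined to O9, which carries the formal negative charge. In the second molecule, the alkyne carbon C8 bears a thiophene ring, bound through the ring carbon next to sulfur, and the other alkyne carbon, C7, is terminal and bears one hydrogen. As drawn, from left to right, this step is a 1,3-dipolar cycloaddition of a sulfine (a thiocarbonyl oxide) to an alkyne. This sulfine has two forms, and this step starts from the one with the larger group on carbon across from the oxygen; its barrier and reaction energy count from that form alone. Two bonds form: C3-C8 joins the carbon of the sulfine to the substituted alkyne carbon, and O9-C7 joins the oxygen of the sulfine to the terminal alkyne carbon. C3-S1 drops to a single bond, and C8-C7 goes from a triple to a double bond. At the transition state the reacting atoms C3, S1, O9, C7 and C8 form a ring of five atoms. The product carries no formal charges. Its C3 is a stereocentre with four different substituents: hydrogen, the para-chlorophenyl group, S1 and C8. C7 now bears O9 and stands in a double bond to C8, which bears the thiophene ring. No structure was relaxed in a solvent model: each such model acts on the gas-phase geometries as they are; barriers are heights above the separated molecules; all barriers rest on electronic energies from B3LYP-D3(BJ)/def2-SVP. In the gas phase this step's barrier is 6.4 kcal/mol; in a conductor-like polarizable continuum model of acetonitrile it is 10.3 kcal/mol: the change of medium shifts the barrier by +3.9 kcal/mol. Taking the 695 counted steps of the class together, this change of medium moves the barrier by +3.1 kcal/mol in the median; +1.5 kcal/mol to +4.2 kcal/mol covers eight of ten steps; this step is one of the counted; it lies within that span. Where a further step of this class comes in, the barrier in the conductor-like model of acetonitrile is estimated as the one in the gas phase plus 3.1 kcal/mol, in most cases within 1.6 kcal/mol (so far does the span reach from its median); the margin tells how well the one medium's barrier can stand in for the other's, nothing on the continuum model's accuracy; more than half of the median shift is margin here (1.6 kcal/mol of 3.1 kcal/mol): the direction carries to a further step, the size much less so. For the step at hand, 6.4 kcal/mol plus 3.1 kcal/mol gives 9.5 kcal/mol; the calculation in the conductor-like model of acetonitrile gives 10.3 kcal/mol, and that leaves 0.8 kcal/mol, inside the margin; had nothing been added, 3.9 kcal/mol would lie between the two.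

How often such an estimate holds was counted on some computed cases of the class; for further cases it may hold less often.

Oxidised sulfur needs a larger basis than def2-SVP. This step's gas-phase barrier is better taken from ωB97M-V/def2-TZVP, which on the same geometries gives 19.7 kcal/mol.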